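Look at this reaction with me: `C[C@H:7]1[CH:9]=[C:4](c2ccco2)[CH2:1][C:3](=O)[O:8]1>>C/[CH:7]=[CH:9]\[C:4](c1ccco1)=[CH2:1].O=[C:3]=[O:8]`. As drawn, from left to right, this step is a retro-hetero-Diels-Alder loss of carbon dioxide from a 3,6-dihydro-2-pyranone to a diene.

Start with what is drawn. The reactant holds a six-membered ring with one oxygen in it. Which groups sit on which atoms? C7 carries the methyl group and is bound to the ring oxygen O8. C3 is a carbonyl carbon: it has its own doubly bound oxygen and it is also bound to O8, so the ring contains an ester group. C1 is a methylene group, placed between that carbonyl carbon and C4. C4 carries the furan ring and is doubly bound to C9, and C9 is the ring carbon next to C7, with a single hydrogen on it.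

Now turn to the right-hand side, where you find two molecules. Which atoms end up where? Carbon dioxide takes C3, O8 and the carbonyl oxygen. The diene keeps C1, C4, C9 and C7, along with the furan ring and the methyl group. What must change in the ring, then? C1-C3 breaks and C7-O8 breaks. C1-C4 rises to a double bond, C9-C7 rises to a double bond, and O8-C3 rises to a double bond. C4-C9 drops to a single bond. So every bond of the ring takes part.

That leaves three open questions for you. Do the two breaking bonds change together, or one after the other? Where on the path does the transition state lie? And how high is the climb?

You need two conventions for what comes next: barriers are counted from the minimum at the reactant end of the path; unless something else is named they are given in electronic energy, in the gas phase, at B3LYP-D3(BJ)/def2-SVP. Also, bond orders are Wiberg bond orders in the IAO basis and charges are IAO charges.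

What is there to look at in the molecule? Watch the two ring bonds that have to break, C1-C3 and C7-O8, and the energy beside them. 1% into the stretch of the path in which the bonds change, the electronic energy at B3LYP-D3(BJ)/def2-SVP in the gas phase stands at 10.5 kcal/mol above the minimum at the reactant end of the path; C1-C3 is 1.52 Å long (bond order 0.94), C7-O8 is 1.59 Å long (0.83).

Take the sequence of those two bonds now. Which one goes ahead? Along the path C7-O8 changes before C1-C3. At which places does each of them pass its midway mark? C7-O8 is half changed at 36% of the stretch of the path in which the bonds change, and C1-C3 is half changed at 66% of that stretch. How many stages does the path have? The path runs in one stage.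

Next comes the transition state. Where does it lie? The transition state lies at 53% of the stretch of the path in which the bonds change. And how does that place look, going by the bonds themselves? Judged by how far the bond changes have come, the transition state is central.

How high is the climb to it? The climb comes out as a barrier in electronic energy above the minimum at the reactant end of the path at B3LYP-D3(BJ)/def2-SVP in the gas phase that comes to 39.2 kcal/mol. Right beside it stands a barrier in electronic energy above the minimum at the reactant end of the path at ωB97M-V/def2-TZVP//B3LYP-D3(BJ)/def2-SVP in the gas phase that comes to 46.4 kcal/mol.

Go back now to the two ring bonds you were watching, and look at them at the saddle point. 53% into the stretch of the path in which the bonds change, the electronic energy at B3LYP-D3(BJ)/def2-SVP in the gas phase stands at 39.2 kcal/mol above the minimum at the reactant end of the path; C1-C3 is 1.71 Å long (bond order 0.68), C7-O8 is 2.28 Å long (0.21). The point at 53% of that stretch is not the path's end: its energy stands 37.7 kcal/mol above the minimum at the product end of the path. The whole step carries a reaction energy in electronic energy between the minima at the two ends of the path at B3LYP-D3(BJ)/def2-SVP in the gas phase that comes to 1.5 kcal/mol.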